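Let us begin with the groups on the reacting atoms, and you can read them all off the reaction as drawn: `C/[N+:2]([O-:1])=[CH:6]/c1cccs1.COB(OC)[C:8]#[CH:3]>>COB(OC)[C:8]1=[CH:3][C@H:6](c2cccs2)[N:2](C)[O:1]1`. What sits on the nitrone? N2 carries a methyl group and O1, and it is drawn with a formal positive charge. O1 carries the formal negative charge and is bonded to N2 alone. C6 is joined to N2 by a double bond, and it carries one hydrogen and a thiophene ring, attached through a ring carbon next to the sulfur. And the other partner? C3 is the terminal carbon of the triple bond and carries one hydrogen. C8, at the other end of that triple bond, carries a boron atom, and the boron in turn carries two methoxy groups. As drawn, from left to right, this step is a 1,3-dipolar cycloaddition of a nitrone to an alkyne.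

Now let us walk through the step. Which atoms meet? Two bonds form in this step: C6-C3 and O1-C8. You can say it in terms of the groups too: the alkyne carbon with the hydrogen joins the carbon with the thiophene ring, and the alkyne carbon with the boron joins the oxygen of the nitrone. What becomes of the bonds that are already there? C6-N2 drops to a single bond. C3-C8 is a triple bond in the alkyne and a double bond in the product. N2-O1 is drawn as a single bond on both sides, and the formal charges on N2 and O1 are absent from the product. Does any bond break as drawn? None does.

What does the product look like, then? Follow the connections: O1 to N2, N2 to C6, C6 to C3, C3 to C8, and C8 back to O1. The methyl group stays on N2. C6 keeps its hydrogen and its thiophene ring, and it is drawn as a stereocentre. C3 keeps its hydrogen, and C8 now carries both the boron group and O1. At the saddle point, the reacting atoms form a ring of five atoms.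

A bond's progress is the share made of its change in Wiberg bond order from end to end of the path; the energies, electronic, in the gas phase, at B3LYP-D3(BJ)/def2-SVP, count from the complex of the two partners. This step's barrier is 21.6 kcal/mol and its reaction energy -22.1 kcal/mol. The saddle point in numbers: C6-C3 1.96 Å (bond order 0.47) and O1-C8 2.30 Å (bond order 0.26). 36%: so far, on the mean, the two forming bonds have come at the saddle point; over 228 steps of the class, computed alike, the median is 31%, and the middle eight tenths run from 28% to 33%: this step lies over the upper end of that span. Cut in two at their median reaction energy, -43.2 kcal/mol, these steps part so: the more downhill half has its saddle points at a median of 29%, the other half at 32%: in this class the bonds have come less far at the saddle points of the more downhill steps; this step is of the less downhill half. Three classes, computed alike and ordered by their median reaction energies, each with that median and, behind it, the median of how far the bonds have come at its saddle points: this step's own class, 228 steps: -43.2 kcal/mol, 31%; 148 steps of the kind a transfer of two hydrogens from an amine borane to a carbonyl group: -16.1 kcal/mol, 38%; 70 steps of the kind a 1,5-electrocyclisation of a vinyldiazo compound to a 3H-pyrazole: -2.4 kcal/mol, 41%. A next step of this step's class has 3 points to allow for around the class's median: eight of ten or more of its steps keep within that; less far the more downhill that next step is. At the more reliable ωB97M-V/def2-TZVP the median reaction energy for the 1,5-electrocyclisation of a vinyldiazo compound to a 3H-pyrazole would be about -9 kcal/mol in place of -2.4 kcal/mol.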